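The first look falls on the drawn reaction, `C[C:2](=O)[C:4](C)(C)/[C:1](N)=[N:9]/O>>C[C:2](=O)[N:9](O)[C:1](N)=[C:4](C)C`. The forecaster thought at once of an intramolecular migration of the acetyl group. In the reactant the acetyl carbon C2 stands on C4, a quaternary carbon that also bears two methyl groups and C1. C1 carries an amino group and a double bond to N9, and N9 carries the hydroxy group. In the product C2 stands on N9, and C4 is doubly bonded to C1. C2-N9 forms and C4-C2 breaks, while C4-C1 rises to a double bond and C1-N9 drops to a single bond.

The forecaster pictured this shift as one concerted move through a small ring. It reasoned that such a move would cost a lot. It argued that the carbon-carbon bond to be broken was strong and that the small ring would distort the angles at C2. The forecaster assumed that no general acid or base would be present to assist. It reasoned that the favourable energy of reaction and the nucleophilic nitrogen should bring the barrier down somewhat from that of a plain alkyl shift. For the geometry, the forecaster pictured a roughly symmetric bridge of C2 between C4 and N9. It expected the two partial bonds to be long and of similar extent, with C4-C2 slightly the longer of the two. The forecaster reasoned that the favourable energy of reaction would pull the saddle point toward the reactant side. It reasoned as well that the small ring would force both bonds to be substantially developed. The forecaster concluded that the transition state would be central.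

At the transition state the reacting atoms C2, C4, C1 and N9 form a ring of four atoms. The height of the climb to this ring is the next question. The level is ωB97M-V/def2-TZVP//B3LYP-D3(BJ)/def2-SVP in the gas phase and the energies are given in electronic energy, unless something else is named; a barrier is counted from the minimum at the reactant end of the path. On the geometries optimised at B3LYP-D3(BJ)/def2-SVP, the saddle point's and those of the minima on both sides, the barrier in electronic energy above the minimum at the reactant end of the path in the gas phase comes to 42.1 kcal/mol at B3LYP-D3(BJ)/def2-SVP, 46.6 kcal/mol at M06-2X/def2-TZVP and 46.7 kcal/mol at ωB97M-V/def2-TZVP. The blind forecast of 38.0 kcal/mol for the barrier in electronic energy above the minimum at the reactant end of the path at ωB97M-V/def2-TZVP//B3LYP-D3(BJ)/def2-SVP in the gas phase lies 8.7 kcal/mol under the calculated value.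

The geometry comes next, beginning with the new bond between carbon and nitrogen. The optimised structures have C2-N9 measuring 1.38 Å at the product end of the path and C2-N9 measuring 1.52 Å at the transition state. The forecast of 1.90 Å for C2-N9 is 0.38 Å longer than the calculated value. The carbon-carbon bond that is being given up is the other partial bond of the ring. Here the optimised structures have C4-C2 measuring 1.55 Å at the reactant end of the path and C4-C2 measuring 2.04 Å at the transition state. The forecast of 2.00 Å for C4-C2 is 0.04 Å shorter than the calculated value and counts as a hit. The bridge, though, is less symmetric than the forecaster pictured, with C2 lying closer to N9.

How far the bonds have come is read from charges and bond orders, and the charges are IAO charges and the bond orders are of Wiberg's kind, in the IAO basis, at B3LYP-D3(BJ)/def2-SVP. The nitrogen atom has -0.22 e on N9 at the reactant end of the path and 0.02 e on N9 at the transition state. The carbon that gives up the acetyl group has -0.01 e on C4 at the reactant end of the path and -0.13 e on C4 at the transition state. The two partial bonds of the ring carry a bond order of 0.81 for C2-N9 and a bond order of 0.46 for C4-C2. The other two ring bonds carry a bond order of 1.08 for C4-C1 and a bond order of 1.43 for C1-N9. As a share of the whole change, C2-N9 stands at 67% of its change in bond order, and C4-C2 stands at 51% of its change in bond order. C2-N9 is further along than C4-C2 at the transition state. On average the two forming and breaking bonds stand at 59% of their change in bond order at the transition state. The blind forecast that the transition state would be central holds: the transition state is central.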